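`C[C:3]1=[CH:9][S:5][C@@H:6]1Cl>>C/[C:3]([CH:9]=[S:5])=[CH:6]\Cl`

`CC(C)O[C@@H:6]1[C:3](C)=[CH:9][S:5]1>>CC(C)O/[CH:6]=[C:3](\C)[CH:9]=[S:5]`

The pair shown is made of two reactions of a single class: from left to right as drawn, a four-electron ring opening of a 2H-thiete each time.

Both the chloro member and the isopropoxy member have on the left-hand side a four-membered ring of one sulfur and three carbon atoms, with a methyl group on one ring carbon. The ring runs C3, C9, S5, C6, with a double bond between C3 and C9. On the right-hand side of each stands an open chain, S5, C9, C3, C6, with a double bond at either end. In both members S5-C6 breaks, S5-C9 rises to a double bond, C3-C6 rises to a double bond, and C9-C3 drops to a single bond. The one group that is changed stands on C6: a chlorine atom in the chloro member, an isopropoxy group bound through its oxygen in the isopropoxy member. On the left-hand side this group sits on a ring carbon bonded to S5 and C3, directly on an atom whose bonds change. On the right-hand side it sits on that atom again, now the chain end double-bonded to C3.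

The structures of reactants and products were optimised once, at B3LYP-D3(BJ)/def2-SVP, and both levels use them; two reaction energies within 1.0 kcal/mol of each other are too close to call; otherwise the more negative one is named as the lower; the four reaction energies are electronic energies, computed for the gas phase; either member's reaction energy is a difference between the reactant and the product, each at its lowest located minimum: right-hand side less left-hand side.

At B3LYP-D3(BJ)/def2-SVP the chloro member shows a reaction energy of -11.6 kcal/mol, the isopropoxy member one of -15.8 kcal/mol; the isopropoxy member's reaction energy is the lower of the two, by 4.2 kcal/mol.

The chloro member has a reaction energy of -10.3 kcal/mol at B3LYP-D3(BJ)/def2-TZVP, the isopropoxy member one of -15.2 kcal/mol: a difference of 4.9 kcal/mol, and the isopropoxy member lies lower.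

The difference, the isopropoxy member's reaction energy less the chloro member's, is what a formal exchange would cost or give: the isopropoxy member's reaction forwards together with the chloro member's backwards.

On going from B3LYP-D3(BJ)/def2-SVP to B3LYP-D3(BJ)/def2-TZVP the reaction energy of the chloro member shifts by +1.3 kcal/mol, the one of the isopropoxy member by +0.6 kcal/mol: the difference goes from -4.2 kcal/mol to -4.9 kcal/mol, a change of 0.7 kcal/mol.

The count for this class covers 54 pairs built from 45 reactions: a pair's difference changes by a median of 0.5 kcal/mol, against 0.4 kcal/mol for a reaction energy alone, both as sizes; in eight pairs out of ten the change is 1.2 kcal/mol or less; a lower member can be named at B3LYP-D3(BJ)/def2-SVP in 40 pairs: at B3LYP-D3(BJ)/def2-TZVP the same member is lower in 38, the other in none, and the call is too close in 2; this pair is part of that count.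

On a further pair from this class, take the difference as it stands at B3LYP-D3(BJ)/def2-SVP and use that value at B3LYP-D3(BJ)/def2-TZVP: eight pairs out of ten stay within 1.2 kcal/mol; the lower member stays the lower in 38 of 40 pairs that can be ranked; for a single reaction energy the median shift, 0.4 kcal/mol, is not above the 0.5 kcal/mol by which a difference changes; agreement between the two settings is counted; the accuracy of either level is a separate matter.

Held against that rule, this pair's difference changes by 0.7 kcal/mol, within the rule's 1.2 kcal/mol; and the isopropoxy member keeps the lower reaction energy from B3LYP-D3(BJ)/def2-SVP to B3LYP-D3(BJ)/def2-TZVP.

How often such an estimate holds was counted on some computed cases of the class; for further cases it may hold less often.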